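Let us write the step on the board: `C(Oc1[c:9]c2COCc3cc(O)c(O)c(O)c3-c2c(O)c1O)[CH:1]=[CH2:3]>>c12c(COCc3cc(O)c(c(O)c-23)O)[c:9]2[CH2:3][CH:1]COc2c(O)c1O`. We begin with what sits around the reacting atoms. C9 is an aromatic ring carbon with no hydrogen drawn on it, and it is the radical centre. One ring neighbour of C9 carries the allyloxy oxygen; the other carries a methylene group of the carbon-oxygen-carbon bridge that links the two aryl rings. C3 is the terminal methylene carbon of the allyl group. C1 is the inner alkene carbon, double-bonded to C3 and attached to the methylene group next to the ether oxygen. As drawn, the step is an attack of an aryl radical on an allyl group that closes a six-membered ring. As drawn, one bond forms, C3-C9, and nothing breaks. C3-C1 drops to a single bond, and in the product C1 carries the unpaired electron.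

Three questions go on the board. How far apart are C3 and C9 at the saddle? What has happened to the allyl double bond there? How large is the barrier, and where does the step finish?

The transition state shows C3-C9 measuring 2.34 Å at the saddle point, and we set beside it C3-C9 at 1.52 Å at the path's product end. For the allyl bond we write down three pictures: C3-C1 at 1.32 Å at the reactant end, C3-C1 at 1.34 Å in the transition structure and C3-C1 at 1.48 Å at the end of the path. Now for the energies: gas-phase free energy (low modes treated after Grimme, at 298 K and 1 atm) is meant, counted from the minimum at the start of the path. The origin of the energies and coordinates is a neural network potential named OrbMol v2. For the climb, the computation returns a barrier of 7.5 kcal/mol. For the step as a whole, we have a reaction energy of -35.9 kcal/mol between the path's two minima. The path started from a single initial conformer. The potential was built to copy ωB97M-V with def2-TZVPD.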